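We start by writing the step on the board: `C[C:2](=[O:4])/[CH:9]=[CH:5]/Cl.CCO[C:6](C)=[CH2:8]>>CCO[C@@:6]1(C)[O:4][C:2](C)=[CH:9][C@@H:5](Cl)[CH2:8]1`. Look at what sits on the reacting atoms. In `C[C:2](=[O:4])/[CH:9]=[CH:5]/Cl` a chlorine sits on C5, and its neighbour C9 carries the carbonyl carbon C2, which holds O4 and a methyl group. In `[CH2:8]=[C:6](C)OCC` the carbon C6 bears an ethoxy group and a methyl group, while C8 is a methylene end.

As drawn, from left to right, this step is a hetero-Diels-Alder reaction of a heterodiene with an alkene.

Two bonds form, C5-C8 and O4-C6, and they close a ring of six atoms in the drawn product, with chlorine on C5 and the ethoxy and methyl groups on C6. C2-O4 drops to a single bond, C8-C6 drops to a single bond, C5-C9 drops to a single bond, and C9-C2 rises to a double bond.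

So what do we mean when we say the barrier of this step? How high is the saddle point, and from which zero do we count? How far does the number move when the same geometries meet other levels, and how far when a continuum medium surrounds them?

Before any energy appears, we fix our terms: the level is ωB97M-V/def2-TZVP//B3LYP-D3(BJ)/def2-SVP in the gas phase, the energies are given in electronic energy and a barrier is counted from the separated molecules, unless something else is named. With those terms, the calculation gives the step an 18.2 kcal/mol barrier in electronic energy above the separated molecules at ωB97M-V/def2-TZVP//B3LYP-D3(BJ)/def2-SVP in the gas phase.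

Next on the board comes the level of theory. The barrier in electronic energy above the separated molecules in the gas phase, always with the saddle point and the minima on both sides as optimised at B3LYP-D3(BJ)/def2-SVP, comes to 11.0 kcal/mol at B3LYP-D3(BJ)/def2-SVP, 15.5 kcal/mol at B3LYP-D3(BJ)/def2-TZVP, 14.8 kcal/mol at ωB97X-D/def2-SVP, 19.0 kcal/mol at ωB97X-D/def2-TZVP and 18.2 kcal/mol at ωB97M-V/def2-TZVP. Let us read three of these values against the level that supplied the geometries. From B3LYP-D3(BJ)/def2-SVP to B3LYP-D3(BJ)/def2-TZVP//B3LYP-D3(BJ)/def2-SVP the barrier, counted from the separated molecules, rises by 4.5 kcal/mol; both barriers are in electronic energy in the gas phase. We stay with that reference for the next entry. From B3LYP-D3(BJ)/def2-SVP to ωB97X-D/def2-SVP//B3LYP-D3(BJ)/def2-SVP the barrier, counted from the separated molecules, rises by 3.8 kcal/mol; both barriers are in electronic energy in the gas phase. One more entry goes against the same reference. From B3LYP-D3(BJ)/def2-SVP to ωB97X-D/def2-TZVP//B3LYP-D3(BJ)/def2-SVP the barrier, counted from the separated molecules, rises by 8.0 kcal/mol; both barriers are in electronic energy in the gas phase.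

Four entries remain, and we take them one at a time. Going from the gas phase to a conductor-like polarizable continuum model of acetonitrile at B3LYP-D3(BJ)/def2-SVP, in electronic energy, moves the barrier, counted from the separated molecules, by 0.4 kcal/mol: the two values count as about the same. The second treatment of that same liquid is next. Going from the gas phase to the SMD (solvation model based on density) continuum model of acetonitrile at B3LYP-D3(BJ)/def2-SVP, in electronic energy, moves the barrier, counted from the separated molecules, by 0.2 kcal/mol: the two values count as about the same. The other liquid comes in now, again with two treatments. Going from the gas phase to a conductor-like polarizable continuum model of toluene at B3LYP-D3(BJ)/def2-SVP, in electronic energy, moves the barrier, counted from the separated molecules, by 0.2 kcal/mol: the two values count as about the same. Here is its second treatment. Going from the gas phase to the SMD (solvation model based on density) continuum model of toluene at B3LYP-D3(BJ)/def2-SVP, in electronic energy, moves the barrier, counted from the separated molecules, by 0.6 kcal/mol: the two values count as about the same.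

Where does the step lead? It leads to the ring `CCO[C@:6]1(C)[CH2:8][C@H:5](Cl)[CH:9]=[C:2](C)[O:4]1`, drawn with the new C5-C8 and O4-C6 bonds. The step has a -26.7 kcal/mol reaction energy in electronic energy between the minima at the two ends of the path at B3LYP-D3(BJ)/def2-SVP in the gas phase. It has a -30.4 kcal/mol reaction energy in electronic energy between the minima at the two ends of the path at ωB97M-V/def2-TZVP//B3LYP-D3(BJ)/def2-SVP in the gas phase.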